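What barrier does this step have in two kinds of calculation, and what do I allow for on a next step of the same class?

Start with the groups on the reacting atoms, and keep the drawn reaction in front of you: `CCC/[C:7](C)=[S+:5]/[O-:2].CC(=O)[C:8]#[CH:6]>>CCC[C@:7]1(C)[S:5][O:2][CH:6]=[C:8]1C(C)=O`. The step drawn here, read from left to right, is a 1,3-dipolar cycloaddition of a sulfine (a thiocarbonyl oxide) to an alkyne.

Take the left-hand molecule. C7 carries a methyl group and a propyl chain, and a double bond joins it to S5. S5 bears a formal positive charge and holds O2, which bears a formal negative charge. The three atoms C7, S5 and O2 make a chain, and its two ends are C7 and O2.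

The right-hand molecule is a terminal alkyne. C6 is the end carbon and carries one hydrogen. C8 is the inner alkyne carbon and carries an acetyl group, whose carbonyl carbon stands directly next to the triple bond. That acetyl group has no bond of its own among those that change.

Now line the two molecules up. C7 pairs with C8, the carbon with the acetyl group, and O2 pairs with C6, the carbon with the hydrogen. Two bonds form: C7-C8 and O2-C6. C7-S5 drops to a single bond, and C8-C6 drops to a double bond.

The product holds a new five-membered ring of C7, S5, O2, C6 and C8. S5 and O2 carry no formal charge in it. C7 is now a stereocentre with four different neighbours, drawn in one configuration: the methyl group, the propyl chain, S5 and C8.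

Geometries from B3LYP-D3(BJ)/def2-SVP; on them electronic energies in the gas phase, barriers from the separated molecules. This step's barrier is 5.2 kcal/mol at B3LYP-D3(BJ)/def2-SVP and 17.8 kcal/mol at ωB97M-V/def2-TZVP: it moves by +12.6 kcal/mol. That move has a median of +10.6 kcal/mol in its class (511 steps computed alike) and runs from +9.5 kcal/mol to +11.7 kcal/mol in eight of ten: this step lies over the upper end of that span. In eight of ten or more of these steps the class's median, added to the barrier at B3LYP-D3(BJ)/def2-SVP, gave the barrier at ωB97M-V/def2-TZVP to within 1.1 kcal/mol: on a next step of the class computed alike allow for that much. On this step itself 5.2 kcal/mol with the median added gives 15.8 kcal/mol, 2.0 kcal/mol from the 17.8 kcal/mol at ωB97M-V/def2-TZVP: outside that allowance.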